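Start with the drawing: `CO[C:4]1=[CH:5]C[CH:9]=[CH:7]1.c1coc([CH:3]=[O:2])n1>>CO[C:4]1=[CH:7][C@H:9]2C[C@@H:5]1[O:2][C@@H:3]2c1ncco1`. The molecule `CO[C:4]1=[CH:5]C[CH:9]=[CH:7]1` is a five-membered ring with a methoxy group on C4. C4 is double-bonded to C5, and a methylene group links C5 to C9. C9 is double-bonded to C7, and C7 closes the ring back to C4. The partner `[O:2]=[CH:3]c1ncco1` is an aldehyde: C3 carries O2 and sits on an oxazole ring, on the carbon between the ring oxygen and the ring nitrogen. Two bonds form, C9-C3 and C5-O2. C4-C5, C9-C7 and C3-O2 each drop to a single bond, and C4-C7 rises to a double bond.

The step drawn here, read from left to right, is a hetero-Diels-Alder reaction of a diene with a heterodienophile.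

The forecaster reasoned that the methoxy group would push electron density mainly onto C5. It reasoned that the oxazole would withdraw from the carbonyl and leave C3 as the electrophilic atom. The forecaster judged that bonding C5 to O2 would waste the best donor-acceptor match and leave only moderate polar help. The forecaster thought that a ring holding C5 and C9 close would keep the barrier low. For the balance of the whole step, the forecaster reasoned that a carbon-carbon pi bond and a strong carbon-oxygen pi bond would be traded for two new single bonds. It reasoned that the aldehyde would give up its conjugation with the oxazole. The forecaster concluded that the step should be clearly downhill.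

Now to the energies: unless something else is named, barriers are counted from the separated molecules and given in electronic energy, in the gas phase, at ωB97M-V/def2-TZVP//B3LYP-D3(BJ)/def2-SVP. This step's numbers are for its exo transition state, which lies above the endo one. The calculation puts the saddle point at a 21.0 kcal/mol barrier above the separated molecules, in electronic energy at ωB97M-V/def2-TZVP//B3LYP-D3(BJ)/def2-SVP in the gas phase. The blind forecast of 20.0 kcal/mol for the barrier in electronic energy above the separated molecules at ωB97M-V/def2-TZVP//B3LYP-D3(BJ)/def2-SVP in the gas phase came out 1.0 kcal/mol too low, which counts as a hit.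

That is one way of quoting the same saddle point. The next rung on the ladder is a 22.8 kcal/mol barrier above the separated molecules, in electronic energy with zero-point energy at ωB97M-V/def2-TZVP//B3LYP-D3(BJ)/def2-SVP in the gas phase. After it stands a 22.2 kcal/mol barrier above the separated molecules, in enthalpy at ωB97M-V/def2-TZVP//B3LYP-D3(BJ)/def2-SVP in the gas phase. The free energy of activation is the difference in free energy between the saddle point and the starting molecules, for a chosen temperature and standard state. The ladder then reaches a 35.8 kcal/mol barrier above the separated molecules, in free energy (harmonic, 1 atm) at ωB97M-V/def2-TZVP//B3LYP-D3(BJ)/def2-SVP in the gas phase. A different handling of the low modes brings a 36.7 kcal/mol barrier above the separated molecules, in free energy (low modes after Grimme, 1 atm) at ωB97M-V/def2-TZVP//B3LYP-D3(BJ)/def2-SVP in the gas phase. A change of standard state brings a 33.9 kcal/mol barrier above the separated molecules, in free energy (harmonic, 1 M) at ωB97M-V/def2-TZVP//B3LYP-D3(BJ)/def2-SVP in the gas phase. With both changes in place, the figure is a 34.8 kcal/mol barrier above the separated molecules, in free energy (low modes after Grimme, 1 M) at ωB97M-V/def2-TZVP//B3LYP-D3(BJ)/def2-SVP in the gas phase.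

Now keep the geometries and change the method used for the energy alone. With the saddle point and the minima on both sides kept as optimised at B3LYP-D3(BJ)/def2-SVP, the barrier in electronic energy above the separated molecules in the gas phase comes to 17.4 kcal/mol at B3LYP-D3(BJ)/def2-SVP, 17.2 kcal/mol at PBE0-D3(BJ)/def2-TZVP, 23.7 kcal/mol at ωB97X-D/def2-TZVP and 21.0 kcal/mol at ωB97M-V/def2-TZVP. With B3LYP-D3(BJ)/def2-SVP as the reference, PBE0-D3(BJ)/def2-TZVP//B3LYP-D3(BJ)/def2-SVP moves the barrier, counted from the separated molecules, by no more than 0.2 kcal/mol, in electronic energy in the gas phase: the two values count as about the same. With B3LYP-D3(BJ)/def2-SVP as the reference, ωB97X-D/def2-TZVP//B3LYP-D3(BJ)/def2-SVP gives a barrier, counted from the separated molecules, that is 6.3 kcal/mol higher, in electronic energy in the gas phase.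

What remains is where the step leads. The path runs to a reaction energy that comes to 0.7 kcal/mol between the minima at the two ends of the path, in electronic energy at B3LYP-D3(BJ)/def2-SVP in the gas phase. It also shows a reaction energy that comes to -4.8 kcal/mol between the minima at the two ends of the path, in electronic energy at ωB97M-V/def2-TZVP//B3LYP-D3(BJ)/def2-SVP in the gas phase. The calculation adds a reaction energy that comes to -13.4 kcal/mol between the separate, relaxed molecules of the two sides, in electronic energy at ωB97M-V/def2-TZVP//B3LYP-D3(BJ)/def2-SVP in the gas phase. The blind forecast of -12.0 kcal/mol for the reaction energy in electronic energy between the separate, relaxed molecules of the two sides at ωB97M-V/def2-TZVP//B3LYP-D3(BJ)/def2-SVP in the gas phase came out 1.4 kcal/mol too high, which counts as a hit.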